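Bonds to make and break come straight off the drawing: in `C[CH2:1][CH:9](C[C:2](O)=[O:8])[OH:7]>>C[CH2:1][C:2](O)(C[CH:9]=[O:7])[OH:8]`, C2-C1 and O8-H7 form, while C1-C9 and O7-H7 break. Put in plain words, the methylene carbon C1 of the ethyl group leaves the alcohol carbon C9 and lands on the acid carbon C2, and the hydroxyl hydrogen H7 passes from O7 to the carbonyl oxygen O8. C9-O7 rises to a double bond, so C9 ends as an aldehyde carbon. C2-O8 drops to a single bond, so C2 ends up carrying two hydroxyl groups and the ethyl group. Both sides show one unbranched chain of five carbons; what has changed is which end of the three-carbon stretch holds the ethyl group.

The calculation treats all this as a single step, and at its saddle point the reacting atoms form a ring of six atoms: C1, C2, O8, H7, O7 and C9. That saddle point and the minima on either side were optimised at B3LYP-D3(BJ)/def2-SVP, and M06-2X/def2-TZVP and ωB97M-V/def2-TZVP are single points on those geometries.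

Anyone planning around this step wants a height for it. How high is the barrier at the level that found the geometries? What do the two single-point levels give? How far does each of them land from the first figure?

Unless something else is named, an energy here is an electronic energy at B3LYP-D3(BJ)/def2-SVP in the gas phase, and a barrier is counted from the minimum at the reactant end of the path. For this move of ethyl and hydrogen, the calculation has a 76.5 kcal/mol barrier in electronic energy above the minimum at the reactant end of the path at B3LYP-D3(BJ)/def2-SVP in the gas phase. The first single point yields an 81.8 kcal/mol barrier in electronic energy above the minimum at the reactant end of the path at M06-2X/def2-TZVP//B3LYP-D3(BJ)/def2-SVP in the gas phase. The second single point comes out with an 82.2 kcal/mol barrier in electronic energy above the minimum at the reactant end of the path at ωB97M-V/def2-TZVP//B3LYP-D3(BJ)/def2-SVP in the gas phase.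

Now the other end of the path, the product set against the reactant. The step carries a reaction energy in electronic energy between the minima at the two ends of the path at B3LYP-D3(BJ)/def2-SVP in the gas phase that comes to 18.4 kcal/mol. The first single point returns a reaction energy in electronic energy between the minima at the two ends of the path at M06-2X/def2-TZVP//B3LYP-D3(BJ)/def2-SVP in the gas phase that comes to 17.4 kcal/mol. The second returns a reaction energy in electronic energy between the minima at the two ends of the path at ωB97M-V/def2-TZVP//B3LYP-D3(BJ)/def2-SVP in the gas phase that comes to 17.5 kcal/mol.

Back to the barrier, for the gap between each single point and the opening figure, in the same order. Set against B3LYP-D3(BJ)/def2-SVP, M06-2X/def2-TZVP//B3LYP-D3(BJ)/def2-SVP raises the barrier, counted from the minimum at the reactant end of the path, by 5.4 kcal/mol, both in electronic energy in the gas phase. For the second single point, set against B3LYP-D3(BJ)/def2-SVP, ωB97M-V/def2-TZVP//B3LYP-D3(BJ)/def2-SVP raises the barrier, counted from the minimum at the reactant end of the path, by 5.7 kcal/mol, both in electronic energy in the gas phase.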